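`[H]/N=[C:2](\N)[NH:4]/[C:3](C)=[N:7]/C`

N7-C2 has to form and C2-N4 has to break in `[H]/N=[C:2](\N)[NH:4]/[C:3](C)=[N:7]/C>>[H]/N=[C:2](\N)[N:7](C)/[C:3](C)=[N:4]/[H]`. The steps of one class all share one pattern of changing bonds between the same elements; in this step a carbon-nitrogen bond forms, a carbon-nitrogen bond breaks, a carbon-nitrogen single bond becomes a double bond and a carbon-nitrogen double bond becomes a single bond; the members are steps that start from one molecule, taken from two public data sets and computed anew. In the steps of one class the same bonds change and the same ones share an atom; the members have at most 9 non-hydrogen atoms.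

What is the reactant? It is a single open-chain molecule, neutral as drawn, in which N4 links C2 to C3 and carries one hydrogen.

What sits at the reacting atoms? C2 bears an amino group and a doubly bound imine nitrogen with one hydrogen on it. C3 bears a methyl group and is doubly bound to N7, and N7 bears a methyl group of its own.

What happens to the two carbon-nitrogen bonds at C3? C3-N4 rises to a double bond, and N7-C3 drops to a single bond.

Which atoms make up the reacting core at the saddle point? C2, N4, C3 and N7 form a ring of four atoms there.

What is new in the product? N7 now bears C2, C3 and its methyl group, and N4 is an imine nitrogen bearing C3 and one hydrogen.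

Counted from the minimum at the reactant end of the path: electronic energies, gas phase, geometries from B3LYP-D3(BJ)/def2-SVP throughout. Between M06-2X/def2-TZVP and ωB97M-V/def2-TZVP this step's barrier moves by -1.7 kcal/mol: from 58.9 kcal/mol to 57.2 kcal/mol. Eight of ten of the 83 steps of its class computed alike show a move between -2.7 kcal/mol and -1.2 kcal/mol, with a median of -1.7 kcal/mol: this step lies inside that span. The barrier at M06-2X/def2-TZVP with the class's median added came within 1.0 kcal/mol of the barrier at ωB97M-V/def2-TZVP in eight of ten or more of these steps: allow for as much on a next step of the class. This step itself: 58.9 kcal/mol at M06-2X/def2-TZVP against 57.2 kcal/mol at ωB97M-V/def2-TZVP, 1.7 kcal/mol apart; with the median added 57.2 kcal/mol, 0.0 kcal/mol apart: within the allowance. This step is one of the 83 steps counted.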